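A: No bond forms or breaks here, and both ends of the step share one drawing: `C([CH2:6][C@H:8]1[CH2:5][CH2:9][C@H:7]([C:3](=O)N2CCN(CC2)c2ccccc2)[C@@H:4]([C:2](NO)=O)[CH2:1]1)(=O)N1C[C@H](O)CC1`

B: Who supplied the numbers?

A: The origin of structures and energies is a neural network potential named OrbMol v2.

B: And what moves?

A: The carbon ring C4-C1-C8-C5-C9-C7 is the moving part. The motion is a cyclohexane ring moving out of its chair.

B: Which groups ride on that ring?

A: C4 holds C2, the carbonyl of a hydroxamic acid. Its ring neighbour C7 holds C3, the carbonyl of an amide built on a phenylpiperazine. C8 holds C6, a methylene leading to an amide of a hydroxypyrrolidine. C1, C5 and C9 are bare ring methylenes.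

B: How do those three groups stand at the start, and where does the ring go?

A: C2 on C4 is equatorial, C6 on C8 is equatorial and C3 on C7 is equatorial in the starting chair. The ring begins as a chair and finishes as a twist-boat.

B: How far does the pucker travel?

A: At the transition state the total pucker of the ring comes to 0.60 Å; it is 0.58 Å in the chair and 0.79 Å in the twist-boat.

B: And the energies?

A: Values are gas-phase electronic energy, measured from the starting minimum. The climb crosses an 11.8 kcal/mol barrier. The barrier rests on a single initial conformer.

B: Where does the step finish?

A: The end lies 6.3 kcal/mol above the start, leaving a barrier of 5.5 kcal/mol for the way back.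

B: What did the model learn from?

A: The potential stands in for ωB97M-V in def2-TZVPD.

B: Does the path run on beyond the twist-boat?

A: The inverted chair lies beyond this step and was not calculated.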